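`O=C(C(F)(F)F)/[CH:7]=[S+:5]/[O-:1].C[C:8](C)=[CH:6]CC#N`

Start with the groups on the reacting atoms. In the sulfine, C7 carries one hydrogen and a trifluoroacetyl group and is double-bonded to S5, and S5 holds O1, with the positive formal charge on S5 and the negative one on O1. In the alkene, C8 carries two methyl groups and no hydrogen, while C6 carries one hydrogen and a cyanomethyl group; C8 and C6 share the double bond. The reaction as drawn is `O=C(C(F)(F)F)/[CH:7]=[S+:5]/[O-:1].C[C:8](C)=[CH:6]CC#N>>C[C:8]1(C)[C@@H:7](C(=O)C(F)(F)F)[S:5][O:1][C@H:6]1CC#N`. As drawn, from left to right, this step is a 1,3-dipolar cycloaddition of a sulfine (a thiocarbonyl oxide) to an alkene. This sulfine has two forms, and this step starts from the one with the larger group on carbon across from the oxygen; its barrier and reaction energy count from that form alone.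

Reading across the arrow, two new bonds form: C7-C8 and O1-C6. The oxygen O1 ends on C6, the carbon with the cyanomethyl group, and C7 ends on C8, the carbon with the two methyl groups. C7-S5 drops to a single bond, and so does C8-C6. The drawn product is a ring of five atoms, running C7, S5, O1, C6, C8, and the formal charges on S5 and O1 are gone. C8 keeps its two methyl groups and now has four carbon neighbours. C6 keeps the cyanomethyl group and C7 keeps the trifluoroacetyl group, and both of these carbons are drawn with a defined stereo configuration. The path studied is endo, with cyanomethyl as the reference group on the alkene, and s-cis at the carbonyl group on C7.

The drawing leaves open how high the climb is, where the transition state lies on the path, and how long the two new bonds are there. Now the energies. Unless something else is named, an energy here is an electronic energy at B3LYP-D3(BJ)/def2-SVP in the gas phase and a barrier is counted from the complex of the two partners. By bond order is meant the Wiberg bond order in the IAO basis, by charge the IAO charge.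

How high is the climb from the complex to the transition state? In the calculation, the step has a barrier of 14.4 kcal/mol above the complex of the two partners, in electronic energy at B3LYP-D3(BJ)/def2-SVP in the gas phase. Beside it stands a barrier of 25.0 kcal/mol above the complex of the two partners, in electronic energy at ωB97M-V/def2-TZVP//B3LYP-D3(BJ)/def2-SVP in the gas phase.

Where does the transition state lie? The transition state lies at 46% of the stretch of the path in which the bonds change. Does that count as early or late? Early or late is judged here by the bond orders: on average the two forming bonds have come 36% of their way at the transition state (early under 40%, late over 60%), which makes it early; the place on the way, in per cent of the stretch, is a second measure. Along the path the bonds change in one stage.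

Now look at the atoms C7, C8, O1 and C6. 50% of the way along the stretch of the path in which the bonds change, the electronic energy at B3LYP-D3(BJ)/def2-SVP in the gas phase lies 14.3 kcal/mol above the complex of the two partners; C7-C8 measures 2.32 Å (bond order 0.36), O1-C6 measures 2.01 Å (0.43). Then C7-C8 and O1-C6 once more. 99% of the way along that stretch, the energy lies at -23.1 kcal/mol; C7-C8 measures 1.77 Å (bond order 0.86), O1-C6 measures 1.46 Å (0.94). At 99% of that stretch the path is not yet at its end: the energy there lies 9.1 kcal/mol above the minimum at the product end of the path. For the whole step, the calculation has a reaction energy of -32.2 kcal/mol between the minima at the two ends of the path, in electronic energy at B3LYP-D3(BJ)/def2-SVP in the gas phase. Oxidised sulfur needs a larger basis than def2-SVP. This step's reaction energy is better taken from ωB97M-V/def2-TZVP, which on the same geometries gives -29.2 kcal/mol.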